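How far along its path does the saddle point of this step lie, and where does that stand among steps of its kind?

Let us begin with what the drawing of the reactant `N#C[C:3]1=[C:5](c2ccccc2F)[C@H:6]2O[C@@H:7]1[CH:2]=[CH:8]2` shows on and next to the reacting atoms. C3 carries a cyano group. C5 carries a phenyl ring with a fluorine atom ortho to the point of attachment. These two carbons are joined by a double bond, and each of the two groups stands directly on it. C6 and C7 are the bridgehead carbons: each carries one hydrogen atom, and each is bonded to the bridging oxygen atom. C6 is the neighbour of C5, and C7 is the neighbour of C3. C2 and C8 share the other double bond of the molecule, and each carries one hydrogen atom and no further group. C8 is bonded to C6, and C2 is bonded to C7. The reactant is bicyclic: a six-membered carbon ring spanned by a one-atom oxygen bridge.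

Here is the whole step as drawn: `N#C[C:3]1=[C:5](c2ccccc2F)[C@H:6]2O[C@@H:7]1[CH:2]=[CH:8]2>>N#C[c:3]1[c:5](-c2ccccc2F)[cH:6]o[cH:7]1.[CH:8]#[CH:2]`. As drawn, from left to right, this step is a retro-Diels-Alder loss of an alkyne from a 7-oxanorbornadiene to a furan.

Now let us walk through it atom by atom. Of the six bonds that change, two break and four change their order. C6-C8 breaks. C7-C2 breaks. These are the two bonds that tie the unsubstituted two-carbon unit to the rest of the skeleton. No bond forms between atoms that were apart in the reactant. C2-C8 rises to a triple bond, and this unit leaves as the alkyne `C#C`. In the remaining ring, C6-C5 rises to a double bond. C3-C7 rises to a double bond as well. C5-C3 drops to a single bond. The oxygen atom stays bonded to C6 and C7, and these carbons, with C3 and C5, make up the ring of the furan `N#C[c:3]1[cH:7]o[cH:6][c:5]1-c1ccccc1F`. No hydrogen atom moves. The cyano group stays on C3, the fluorophenyl group stays on C5, and C6 and C7 keep their hydrogen atoms. In the furan, the two groups therefore stand on neighbouring carbons, and both ring carbons beside the oxygen atom carry hydrogen. One molecule goes in and two leave.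

Energies are electronic, at B3LYP-D3(BJ)/def2-SVP in the gas phase, counted from the minimum at the reactant end of the path; how far a bond has come means the share made of its change in Wiberg bond order between the path's two ends. 39.1 kcal/mol up to the saddle point, +14.9 kcal/mol from end to end of the path. The saddle point has C6-C8 at 2.16 Å (bond order 0.38) and C7-C2 at 2.16 Å (bond order 0.39). 61%: so far, on the mean, the two breaking bonds have come at the saddle point; over 198 steps of the class, computed alike, the median is 60%, and the middle eight tenths run from 59% to 63%: this step lies inside that span. These steps split at their median reaction energy, +11.1 kcal/mol: the less uphill half has its saddle points at a median of 60%, the other half at 61%: within a point of each other: in this class the two halves do not part; this step is of the more uphill half. Beside two other classes computed alike, from the most downhill on, each with its median reaction energy and the median of how far the bonds have come at its saddle points: an uncatalysed four-centre hydrosilylation of a carbonyl group, 44 steps: -36.5 kcal/mol, 42%; a [2+2] cycloaddition of a ketene with an alkene to a cyclobutanone, 53 steps: -28.4 kcal/mol, 41%; this step's class, 198 steps: +11.1 kcal/mol, 60%. On a next step of this step's class allow for 3 points to either side of the class's median: eight of ten or more of its steps lie within that.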